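`Fc1cc(F)cc(S[C:7]([O:5][CH2:2][CH:9]=[CH2:8])=[S:6])c1`

The ring in which the bonds change has six atoms, S6, C7, O5, C2, C9 and C8, and it can be read straight off the drawn step, `Fc1cc(F)cc(S[C:7]([O:5][CH2:2][CH:9]=[CH2:8])=[S:6])c1>>Fc1cc(F)cc(S[C:7](=[O:5])[S:6][CH2:8][CH:9]=[CH2:2])c1`. On the left, S6 is doubly bonded to C7, while O5 is singly bonded to C7 and holds the three-carbon chain through C2. On the right, S6 holds that chain through C8. The sulfur that carries the difluorophenyl ring stays on C7 on both sides. Across the arrow, S6-C8 forms and O5-C2 breaks in the same step. C7-O5 rises to a double bond and S6-C7 drops to a single bond, while C2-C9 rises to a double bond and C9-C8 drops to a single bond. As drawn, from left to right, this step is a concerted [3,3] rearrangement of an O-allylic thiono compound to the S-allylic thiolo compound. At the saddle point the calculation has the ring as a boat.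

A chemist planning around this step wants one number for the barrier, yet one saddle point can be quoted in several ways. How high is the climb? Does the number move with the kind of energy? From where is it counted?

For all that comes, read every energy as electronic energy at ωB97M-V/def2-TZVP on geometries from B3LYP-D3(BJ)/def2-SVP in the gas phase unless the sentence names something else, and every barrier as measured from the reactant at its lowest located minimum. The bare climb comes out as a 30.7 kcal/mol barrier at ωB97M-V/def2-TZVP//B3LYP-D3(BJ)/def2-SVP in the gas phase, in electronic energy, above the reactant at its lowest located minimum. Zero-point energy is the next term to bring in, and the calculation then has a 29.3 kcal/mol barrier at ωB97M-V/def2-TZVP//B3LYP-D3(BJ)/def2-SVP in the gas phase, in electronic energy with zero-point energy, above the reactant at its lowest located minimum. Enthalpy comes next, as a 29.1 kcal/mol barrier at ωB97M-V/def2-TZVP//B3LYP-D3(BJ)/def2-SVP in the gas phase, in enthalpy, above the reactant at its lowest located minimum. The free energy of the same saddle point appears as a 29.2 kcal/mol barrier at ωB97M-V/def2-TZVP//B3LYP-D3(BJ)/def2-SVP in the gas phase, in free energy (harmonic, 1 atm), above the reactant at its lowest located minimum. Taken at the level of the geometries, going from electronic energy to free energy (harmonic, 1 atm) at B3LYP-D3(BJ)/def2-SVP in the gas phase lowers the barrier, counted from the reactant at its lowest located minimum, by 1.5 kcal/mol. The low modes get their own treatment in the next version, a 29.4 kcal/mol barrier at ωB97M-V/def2-TZVP//B3LYP-D3(BJ)/def2-SVP in the gas phase, in free energy (low modes after Grimme, 1 atm), above the reactant at its lowest located minimum.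

The standard state of a free energy for dissolved molecules is the reference concentration at which each species is counted. Moved to the molar standard state, the harmonic version is a 29.2 kcal/mol barrier at ωB97M-V/def2-TZVP//B3LYP-D3(BJ)/def2-SVP in the gas phase, in free energy (harmonic, 1 M), above the reactant at its lowest located minimum. The version with the treated low modes is a 29.4 kcal/mol barrier at ωB97M-V/def2-TZVP//B3LYP-D3(BJ)/def2-SVP in the gas phase, in free energy (low modes after Grimme, 1 M), above the reactant at its lowest located minimum.

Then the zero of the count. One molecule reacts here, so there are no separated partners and no complex to choose between. The path itself offers a second starting point, and counted from there the saddle point stands at a 29.1 kcal/mol barrier at ωB97M-V/def2-TZVP//B3LYP-D3(BJ)/def2-SVP in the gas phase, in electronic energy, above the minimum at the reactant end of the path.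

Where does the step lead? The step shows a -13.8 kcal/mol reaction energy at B3LYP-D3(BJ)/def2-SVP in the gas phase, in electronic energy, between the minima at the two ends of the path. The step has a -14.9 kcal/mol reaction energy at ωB97M-V/def2-TZVP//B3LYP-D3(BJ)/def2-SVP in the gas phase, in electronic energy, between the minima at the two ends of the path.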